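`ClC(Cl)(Cl)[C:4]([O:3][C@@H:8](Cc1ccccc1)[CH:1]=[CH2:5])=[NH:7]`

A trichloromethyl group sits on C4 and a benzyl group on C8 in the step `ClC(Cl)(Cl)[C:4]([O:3][C@@H:8](Cc1ccccc1)[CH:1]=[CH2:5])=[NH:7]>>ClC(Cl)(Cl)[C:4](=[O:3])[NH:7][CH2:5]/[CH:1]=[CH:8]/Cc1ccccc1`. As drawn, from left to right, this step is a [3,3]-sigmatropic rearrangement of an allylic imidate to an amide (the Overman type). In the reactant `[CH2:5]=[CH:1][C@H:8](Cc1ccccc1)[O:3][C:4](=[NH:7])C(Cl)(Cl)Cl`, C4 is the imidate carbon: beside the trichloromethyl group it bears a double bond to N7, which carries one hydrogen, and a single bond to O3. O3 links C4 to C8, the stereocentre of the molecule, which bears one hydrogen, the benzyl group and a vinyl group. That vinyl group consists of C1, with one hydrogen, and the terminal methylene carbon C5, joined by a double bond. The phenyl ring of the benzyl group stands one methylene carbon away from C8, and the trichloromethyl group is bonded directly to C4; neither group has a bond that changes in this step. N7 and C5 are the two ends of the chain N7, C4, O3, C8, C1, C5, and in the reactant they are unbonded. N7-C5 forms and O3-C8 breaks. C4-O3 rises to a double bond and N7-C4 drops to a single bond. C8-C1 rises to a double bond and C1-C5 drops to a single bond. At the saddle point these six reacting atoms form a ring, a chair. The product `[O:3]=[C:4]([NH:7][CH2:5]/[CH:1]=[CH:8]/Cc1ccccc1)C(Cl)(Cl)Cl` is an amide: C4 now bears a carbonyl oxygen, N7 keeps its hydrogen and holds the new bond to the methylene carbon C5, and the new double bond between C1 and C8 is drawn trans. The stereocentre at C8 is gone. On geometries from B3LYP-D3(BJ)/def2-SVP throughout: electronic energies in the gas phase, with barriers from the reactant at its lowest located minimum. Between B3LYP/def2-SVP and B3LYP-D3(BJ)/def2-SVP this step's barrier moves by -4.4 kcal/mol: from 32.8 kcal/mol to 28.4 kcal/mol. The 122 steps of its class computed alike show -3.3 kcal/mol in the median for that change, eight of ten between -5.6 kcal/mol and -2.0 kcal/mol: this step lies inside that span. A next step of this class computed alike: its barrier at B3LYP/def2-SVP plus the class's median, give or take 2.3 kcal/mol, is what to expect at B3LYP-D3(BJ)/def2-SVP: it held in eight of ten or more of these steps. On this step itself 32.8 kcal/mol with the median added gives 29.5 kcal/mol, 1.1 kcal/mol from the 28.4 kcal/mol at B3LYP-D3(BJ)/def2-SVP: within that allowance; taken as it is, the barrier at B3LYP/def2-SVP misses that at B3LYP-D3(BJ)/def2-SVP by 4.4 kcal/mol; this step is itself among the 122 steps counted.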